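Picture yourself handed only the two drawings. The forecaster thought first of a shift of a carbon group from one end of a three-atom unit to the other. Let me put the drawings before you. The reactant is `[H]/N=[C:9](/C)[CH2:4]/[C:1](C)=[N:6]/O` and the product is `[H]/N=[C:9](/C)[N:6](O)[C:1](C)=[CH2:4]`. What changes between them? C4-C9 breaks and C9-N6 forms. C4-C1, drawn single in the reactant, rises to a double bond in the product. C1-N6, drawn double in the reactant, drops to a single bond in the product. The four reacting atoms, C4, C1, N6 and C9, form a ring of four at the transition state.

How did the reasoning go on? The forecaster pictured C9 held by both C4 and N6 at once in that small ring. It reasoned that such a shift of carbon has no good orbital arrangement, so the barrier should be high. The forecaster argued that the imino group on C9 could steady some positive charge there. It thought that the hydroxyl group should leave N6 able to attack, so the barrier should stand below that of a purely homolytic case. For the lengths, the forecaster expected the breaking bond to be stretched. It expected the forming bond to be the shorter of the two, since it held that carbon binds nitrogen at a shorter distance than it binds carbon. Where would the transition state lie? The forecaster judged that breaking and making should be alike in progress. It also guessed that the product should lie only a little above the reactant, so it expected a central transition state.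

Now to the calculation, geometry before energy. The saddle point shows 1.77 Å for C9-N6 and 2.11 Å for C4-C9 at the transition state. A word on terms: by bond order is meant the Wiberg bond order in the IAO basis, by charge the IAO charge, at B3LYP-D3(BJ)/def2-SVP on the data set's geometries. How far has each bond come? The calculation gives this much: C9-N6 has made 51% of its change in bond order at the transition state, and C4-C9 has made 58% of its change in bond order. For the pair, the two forming and breaking bonds have made 54% of their change in bond order on average. The calculation also gives a synchronicity of 0.93 at the transition state. And the charges the forecaster spoke of? The calculation gives a charge of 0.25 e on C9 at the transition state and a charge of -0.43 e on C4.

Now you need energies, and a convention for them: what follows is electronic energy at B3LYP-D3/TZVP in the gas phase wherever nothing else is named, with each barrier counted from the reactant as the data set optimised it on its own. The energies are the RGD1 data set's own, at B3LYP-D3/TZVP; the set assigned the saddle point to this reaction with a trained classifier and reports no path followed from it at a DFT level; bond orders and charges are ours, at B3LYP-D3(BJ)/def2-SVP on the data set's geometries. How high is the climb? The calculation gives a barrier of 68.6 kcal/mol in electronic energy at B3LYP-D3/TZVP in the gas phase (above the reactant as the data set optimised it on its own). Between the two sides it gives a reaction energy of 13.2 kcal/mol in electronic energy at B3LYP-D3/TZVP in the gas phase (between the molecules of the two sides, each as the data set optimised it on its own). At this level, the calculation puts the product further above the reactant than the forecaster guessed. For the way back it gives a reverse barrier of 55.4 kcal/mol in electronic energy at B3LYP-D3/TZVP in the gas phase (above the product as the data set optimised it on its own).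

That leaves the verdicts, item by item. On the height: the blind forecast of 56.0 kcal/mol for the barrier in electronic energy at B3LYP-D3/TZVP in the gas phase (above the reactant as the data set optimised it on its own) came out 12.6 kcal/mol too low. On the forming bond: the blind forecast of 2.00 Å for C9-N6 at the transition state came out 0.23 Å too long. On the breaking bond: the forecast of 2.15 Å for C4-C9 came out 0.04 Å too long, which counts as a hit. On the position: the blind forecast that the transition state would be central holds: the transition state is central.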